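`[N-:2]=[N+:5]=[O:1].C1CC[C:6](C2OCCO2)=[CH:9]C1`

The ring in which the bonds change has five atoms, O1, N5, N2, C6 and C9, labelled in the step as drawn: `[N-:2]=[N+:5]=[O:1].C1CC[C:6](C2OCCO2)=[CH:9]C1>>C1CC[C@:6]2(C3OCCO3)[N:2]=[N:5][O:1][C@@H:9]2C1`.

The step drawn here, read from left to right, is a 1,3-dipolar cycloaddition of nitrous oxide to an alkene.

N2 is the terminal nitrogen of `[N-:2]=[N+:5]=[O:1]`, O1 is its oxygen, and N5 is the nitrogen between them. C6 and C9 are the two ends of the ring double bond in `[CH:9]1=[C:6](C2OCCO2)CCCC1`. C6 carries the side ring with its two oxygen atoms, and C9 carries a hydrogen. O1-C9 forms and N2-C6 forms, and the new ring closes. O1-N5 drops to a single bond, and C9-C6 drops to a single bond.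

How high does the saddle point of this step stand above the two separated molecules? And how many different numbers can carry the name barrier for this one saddle point?

What follows is electronic energy at ωB97M-V/def2-TZVP on geometries from B3LYP-D3(BJ)/def2-SVP in the gas phase, with each barrier counted from the separated molecules, wherever nothing else is named. The step has a barrier that comes to 29.1 kcal/mol above the separated molecules, in electronic energy at ωB97M-V/def2-TZVP//B3LYP-D3(BJ)/def2-SVP in the gas phase.

What happens when bare electronic energy gives way to other kinds of energy? Zero-point energy comes in with a barrier that comes to 29.9 kcal/mol above the separated molecules, in electronic energy with zero-point energy at ωB97M-V/def2-TZVP//B3LYP-D3(BJ)/def2-SVP in the gas phase. Enthalpy gives a barrier that comes to 29.2 kcal/mol above the separated molecules, in enthalpy at ωB97M-V/def2-TZVP//B3LYP-D3(BJ)/def2-SVP in the gas phase. Free energy brings a barrier that comes to 41.0 kcal/mol above the separated molecules, in free energy (harmonic, 1 atm) at ωB97M-V/def2-TZVP//B3LYP-D3(BJ)/def2-SVP in the gas phase. The low modes get their own treatment in a barrier that comes to 41.3 kcal/mol above the separated molecules, in free energy (low modes after Grimme, 1 atm) at ωB97M-V/def2-TZVP//B3LYP-D3(BJ)/def2-SVP in the gas phase.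

One choice remains open for a free energy. The standard state of a free energy for a dissolved species is the reference concentration at which each species is counted, in place of a reference pressure. At that standard state the step has a barrier that comes to 39.1 kcal/mol above the separated molecules, in free energy (harmonic, 1 M) at ωB97M-V/def2-TZVP//B3LYP-D3(BJ)/def2-SVP in the gas phase. The low-mode treatment at the same standard state gives a barrier that comes to 39.4 kcal/mol above the separated molecules, in free energy (low modes after Grimme, 1 M) at ωB97M-V/def2-TZVP//B3LYP-D3(BJ)/def2-SVP in the gas phase.

Does the number stay put when the structures are kept and only the method and basis set are replaced? Keeping the structures of the saddle point and of the minima on both sides as B3LYP-D3(BJ)/def2-SVP gave them, the barrier in electronic energy above the separated molecules in the gas phase is 24.1 kcal/mol at B3LYP-D3(BJ)/def2-SVP, 27.6 kcal/mol at M06-2X/6-31G(d), 32.8 kcal/mol at M06-2X/def2-TZVP and 29.1 kcal/mol at ωB97M-V/def2-TZVP. Against the level of the geometries, going from B3LYP-D3(BJ)/def2-SVP to M06-2X/6-31G(d)//B3LYP-D3(BJ)/def2-SVP, in electronic energy in the gas phase, raises the barrier, counted from the separated molecules, by 3.5 kcal/mol. In the same comparison, going from B3LYP-D3(BJ)/def2-SVP to M06-2X/def2-TZVP//B3LYP-D3(BJ)/def2-SVP, in electronic energy in the gas phase, raises the barrier, counted from the separated molecules, by 8.7 kcal/mol.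

Where does the step lead? It ends in `C1CC[C@]2(C3OCCO3)N=NO[C@@H]2C1`, with the new ring closed.

The step has a -4.6 kcal/mol reaction energy between the minima at the two ends of the path, in electronic energy at B3LYP-D3(BJ)/def2-SVP in the gas phase.

The path has a -10.5 kcal/mol reaction energy between the minima at the two ends of the path, in electronic energy at ωB97M-V/def2-TZVP//B3LYP-D3(BJ)/def2-SVP in the gas phase.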